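`C[CH:9]1N[C:2]1(N)[OH:5].[CH2:4]=[CH2:3]`

At the saddle point of this step the bonds change within a ring of six atoms, C9, C2, O5, H5, C4 and C3, and the reaction as drawn is `C[CH:9]1N[C:2]1(N)[OH:5].[CH2:4]=[CH2:3]>>C[CH:9](N[C:2](N)=[O:5])[CH2:3][CH3:4]`. A carbon-carbon bond forms, a carbon-hydrogen bond forms, a carbon-carbon bond breaks, a hydrogen-oxygen bond breaks, a carbon-oxygen single bond becomes a double bond and a carbon-carbon double bond becomes a single bond: this step and the other members of its class, steps that start from two molecules, taken from a public data set and computed anew, share this pattern of bonds. For the class it counts which bonds change and which of them share an atom, nothing else in the molecules; no member has more than 10 non-hydrogen atoms. One molecule, `C[CH:9]1N[C:2]1(N)[OH:5]`, is a three-membered ring of C9, C2 and a nitrogen that bears one hydrogen. C9 carries a methyl group and a hydrogen, while C2 carries an amino group and a hydroxyl group made up of O5 and H5. The other molecule, `[CH2:4]=[CH2:3]`, is ethene, with C3 and C4 as its two methylene ends. Two bonds break: C9-C2 breaks, which opens the three-membered ring at its carbon-carbon edge, and O5-H5 breaks, which removes the hydroxyl hydrogen from O5. Two bonds form: C9-C3 forms, joining the methyl-bearing ring carbon to one end of ethene, and C4-H5 forms, placing the hydroxyl hydrogen on the other end. C2-O5 rises to a double bond, and C3-C4 drops to a single bond. In the open-chain product, `[CH3:4][CH2:3][CH:9](C)N[C:2](N)=[O:5]`, C2 is a carbonyl carbon, and C9 now bears an ethyl group whose methyl carbon, C4, holds H5. Measured from the separated molecules, the two barriers share one level, B3LYP-D3(BJ)/def2-SVP in the gas phase, which also gave geometries and harmonic frequencies; in this class two molecules meet at the saddle point. Vibrations keep half a quantum each even at absolute zero: the zero-point energy; its change on the way to the saddle point goes into the barrier. This step's barrier goes from 35.7 kcal/mol in electronic energy to 33.9 kcal/mol with zero-point energy: by -1.8 kcal/mol. Among 67 steps of this class the correction runs from -3.3 kcal/mol to -1.3 kcal/mol in four cases of five, with -2.2 kcal/mol as its median; the step told here lies inside that range. A margin of 1.1 kcal/mol around the electronic barrier less 2.2 kcal/mol took in at least four in five of these steps: keep it for a further step. 35.7 kcal/mol less 2.2 kcal/mol leaves 33.5 kcal/mol; computed: 33.9 kcal/mol; the gap, 0.4 kcal/mol, lies inside the margin. B3LYP-D3(BJ)/def2-SVP puts this step's electronic barrier too low: on the same geometries ωB97M-V/def2-TZVP gives 46.8 kcal/mol.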